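`C1COC([S@@+:1]([CH2-:7])[CH2:9][CH3:3])O1`

Look at the bonds that have to be made and broken, H3-C7, H3-C3 and C9-S1, in this step: `C1COC([S@@+:1]([CH2-:7])[CH2:9][CH3:3])O1>>C1COC([S:1][CH3:7])O1.[CH2:9]=[CH2:3]`. The step drawn here, read from left to right, is an alpha',beta elimination of a free sulfonium ylide over five centres, the ylide carbon taking the beta hydrogen, giving an alkene and a sulfide. On the left stands one molecule, `[CH2-:7][S@@+:1]([CH2:9][CH3:3])C1OCCO1`, and you can read its formal charges straight off the drawing: plus on S1, minus on C7, the carbon of a methylene group bonded to S1. Where is H3? It sits on C3, the methyl end of the ethyl group, and the other carbon of that group, C9, is the one bonded to S1. The rest of the molecule is a five-membered ring with two oxygens, attached through the ring carbon between them, and S1 is drawn as a stereocentre. What stands on the right? Two molecules: `[CH3:7][S:1]C1OCCO1`, the sulfide, and `[CH2:9]=[CH2:3]`, ethene. H3-C7 is the new bond, and it makes C7 a methyl carbon. H3-C3 is lost, C9-S1 breaks, and C3-C9 rises to a double bond. S1 and C7 carry no formal charge on the right. In this class one molecule becomes two; each reaction energy is the difference between the separate, relaxed molecules of the two sides: what the product side has, less what the reactant side has; everything here is at B3LYP-D3(BJ)/def2-SVP in the gas phase, the geometries and harmonic frequencies too; free energies are for ideal gases at 298.15 K, each species at 1 atm. The electronic reaction energy of this step, -27.6 kcal/mol, becomes -40.1 kcal/mol in free energy: the correction amounts to -12.5 kcal/mol. One molecule ends as two, so vibration has turned into free motion: the entropy term alone comes to -11.6 kcal/mol; beside the entropy term stands -0.9 kcal/mol of zero-point energy and thermal enthalpy. Whatever the class, over 8,144 computed steps in which one molecule becomes two, the largest with 24 non-hydrogen atoms, -15.1 kcal/mol is the median correction, and from -17.1 kcal/mol to -13.3 kcal/mol lie four in five; where no class is known, take 15.1 kcal/mol off the electronic reaction energy and keep a margin of 2.0 kcal/mol. The margin is too narrow for some kinds of splitting, though, which take off about 18 kcal/mol. For the 50 steps counted in this class alone the correction has a median of -12.9 kcal/mol and spans -13.6 kcal/mol to -11.8 kcal/mol in four cases of five; this step lies inside that range. The class's rule gives a further step's reaction energy in free energy as its electronic reaction energy less 12.9 kcal/mol, give or take 1.1 kcal/mol (how far that range reaches from its median); the margins told here describe the correction's spread, not the reaction energy's accuracy. For this step the coarser estimate is -42.7 kcal/mol, the computed value -40.1 kcal/mol: 2.6 kcal/mol away, outside the coarser rule's margin of 2.0 kcal/mol. By the class's rule the estimate is -27.6 kcal/mol less 12.9 kcal/mol, or -40.5 kcal/mol: a gap of 0.4 kcal/mol to the computed -40.1 kcal/mol, inside that rule's margin of 1.1 kcal/mol; the nearer estimate is the class's.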